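Seeing the four-membered ring on the board, the forecaster thought at once of a thermal ring opening. Let us draw what anyone can read from the structures. The reactant is `CN(O)[C:8]1(C)[O:2][N:1]=[CH:9]1`. Its ring holds four atoms: C8, O2, N1 and C9. C8 also carries a methyl group and the hydroxy(methyl)amino group. The product is `CN(O)/[C:8](C)=[CH:9]/[N:1]=[O:2]`, an open chain. On the way C8-O2 breaks, C8-C9 rises to a double bond, C9-N1 drops to a single bond, and N1-O2 rises to a double bond.

Now the reasoning toward the guesses. The forecaster reasoned that opening a small ring should release energy, and that the step should be exothermic. It reasoned that the electron pair of the stretching carbon-oxygen bond would drift toward oxygen, so that C8 would take on partial positive character. The forecaster argued that the lone pair of the amino nitrogen could feed into that carbon and should bring the barrier down. From these arguments the forecaster expected a barrier on the low side for an opening of this kind. For the geometry, the forecaster thought that real lengthening of the bond and a flattening at C8 would still be needed. It reasoned that the carbon-oxygen distance should be stretched noticeably beyond an ordinary single bond. On the position along the path the forecaster judged that the transition state would be central.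

We turn to the calculation, and we begin with the geometry. The calculation locates a saddle point with a single imaginary frequency of 197i cm-1, and the path runs in one stage. The bond to follow is the one that opens the ring. The calculation gives C8-O2 at 1.51 Å at the reactant end of the path and C8-O2 at 2.19 Å at the transition state. On this length, the forecast of 1.95 Å for C8-O2 is 0.24 Å shorter than the calculated value.

How far have the four bonds come at that point? A word on conventions for what we write next: the charges are IAO charges and the bond orders are of Wiberg's kind, in the IAO basis, at B3LYP-D3(BJ)/def2-SVP. For the opening bond the calculation gives a C8-O2 bond order of 0.28 at the transition state, and C8-O2 has made 73% of its change in bond order. Around the rest of the ring it gives a C8-C9 bond order of 1.06, a C9-N1 bond order of 1.61 and an N1-O2 bond order of 1.34. On where the saddle point lies along the path, the blind forecast that the transition state would be central does not hold: the saddle point is late.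

That leaves the energies, and we fix the convention on the board: energies are given in electronic energy at ωB97M-V/def2-TZVP//B3LYP-D3(BJ)/def2-SVP in the gas phase, unless something else is named, and a barrier is counted from the minimum at the reactant end of the path. Between the two ends, the calculation gives a 4.9 kcal/mol reaction energy in electronic energy between the minima at the two ends of the path at ωB97M-V/def2-TZVP//B3LYP-D3(BJ)/def2-SVP in the gas phase. At this level and between these minima, the forecaster's guess that the step would be exothermic does not hold. How high is the climb? We have three treatments of the same geometries. One gives a barrier of 12.7 kcal/mol in electronic energy above the minimum at the reactant end of the path at B3LYP-D3(BJ)/def2-SVP in the gas phase. Another gives a barrier of 20.3 kcal/mol in electronic energy above the minimum at the reactant end of the path at M06-2X/def2-TZVP//B3LYP-D3(BJ)/def2-SVP in the gas phase. The one we use as reference gives a barrier of 19.4 kcal/mol in electronic energy above the minimum at the reactant end of the path at ωB97M-V/def2-TZVP//B3LYP-D3(BJ)/def2-SVP in the gas phase. On the barrier, the blind forecast of 18.0 kcal/mol for the barrier in electronic energy above the minimum at the reactant end of the path at ωB97M-V/def2-TZVP//B3LYP-D3(BJ)/def2-SVP in the gas phase lies 1.4 kcal/mol under the calculated value and counts as a hit.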